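`C[n:4]1[n:3][n:1][c:9](CC(F)F)[n:7]1`

Two ring bonds have to be broken, C9-N1 and N4-N3, and the whole change as drawn is `C[n:4]1[n:3][n:1][c:9](CC(F)F)[n:7]1>>C[N-:4][N+:7]#[C:9]CC(F)F.[N:3]#[N:1]`. The reactant, `Cn1nnc(CC(F)F)n1`, with labels `C[n:4]1[n:3][n:1][c:9](CC(F)F)[n:7]1`, is a neutral tetrazole: a five-membered ring of four nitrogen atoms and one carbon atom. Going round the ring, the atoms run N4, N3, N1, C9, N7 and back to N4. N4 carries a methyl group. C9, the only ring carbon, carries a difluoroethyl group, whose methylene carbon is attached directly to C9 and whose outer carbon bears two fluorine atoms and one hydrogen. N3, N1 and N7 carry no substituent. N7 stands between the two substituted ring atoms, bonded to both N4 and C9, while N3 and N1 form the adjacent pair on the opposite side of the ring. That pair leaves as one fragment, dinitrogen, `N#N`, with labels `[N:3]#[N:1]`, in which N3-N1 is drawn as a triple bond. The three remaining ring atoms make up the open chain of the other product, `C[N-][N+]#CCC(F)F`, with labels `C[N-:4][N+:7]#[C:9]CC(F)F`. In this chain N7 is the central atom and stays bonded to N4, and C9-N7 is drawn as a triple bond. N7 bears a formal positive charge and N4 a formal negative charge, so the neutral chain is drawn with separated charges. The methyl group ends up on N4, now a terminal atom of the chain, and the difluoroethyl group ends up on C9, the other terminal atom. Both groups are drawn unchanged on the two sides of the reaction. One ring molecule thus becomes two open molecules.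

A card of this reaction's class is counted over 39 reactions that we have computed ourselves, each with a path that joins its two ends; each is, as drawn, a loss of dinitrogen from a 2,5-disubstituted tetrazole to a nitrile imine; all of them have an acceptor group, an alkyl group or a substituted alkyl group as their varied group. A barrier counts from the minimum at the reactant end of the path; all energies are electronic, at ωB97M-V/def2-TZVP//B3LYP-D3(BJ)/def2-SVP in the gas phase. From 45.7 kcal/mol to 52.9 kcal/mol run the middle eight tenths of the card's barriers; the median of all is 51.5 kcal/mol. How far such an estimate carries, the members show: left out in turn and given the median of the others, they are missed by 2.3 kcal/mol on the mean; for 79% of them the estimate lies within two kcal/mol. This reaction's own estimate, made without it, is 51.4 kcal/mol. Computed for this reaction itself, the barrier is 52.8 kcal/mol. Against the card's middle eight tenths this barrier lies at the span's upper edge. At 1.4 kcal/mol too low, the estimate's miss is smaller than the card's mean error of 2.3 kcal/mol. At the saddle point, for C9-N1 the card's middle eight tenths run from 1.78 Å to 1.83 Å, the card's estimate is 1.81 Å, the calculated length 1.81 Å; for N4-N3 the card's middle eight tenths run from 2.13 Å to 2.26 Å, the card's estimate is 2.16 Å, the calculated length 2.17 Å. As judged by how far its bonds have changed, the saddle point is late.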